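Let us start with what you can read off the drawing, and with the groups that sit on or next to the reacting atoms: `CCOC(=O)[C:9]1=[CH:1][C@H:3]2[CH2:6][CH2:7][C@@H:4]1[C:2](C#N)=[C:8]2C#N>>CCOC(=O)[c:9]1[cH:1][cH:3][c:8](C#N)[c:2](C#N)[cH:4]1.[CH2:6]=[CH2:7]`. As drawn, from left to right, this step is a retro-Diels-Alder loss of an alkene from a bicyclooctadiene to an arene.

What is the molecule on the left? It is a bicyclic diene with three bridges between C3 and C4. One bridge is C1 and C9, joined by a double bond; C9 carries the ethyl ester group and C1 carries a hydrogen. The second bridge is C8 and C2, also joined by a double bond, and each of these two carbons carries a cyano group. The third bridge is C6 and C7, two methylene carbons joined by a single bond.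

And what surrounds the reacting atoms? C3 carries one hydrogen, and its carbon neighbours are C1, the cyano-bearing C8 and C6. C4 also carries one hydrogen, and its carbon neighbours are the ester-bearing C9, the cyano-bearing C2 and C7.

Which bonds are gone on the right? C3-C6 breaks and C4-C7 breaks. Are any new bonds drawn between atoms that were apart? None are. C6-C7 rises to a double bond, and that two-carbon molecule is ethene. The other product is an ethyl benzoate with two cyano groups on its ring. You can trace that ring through C1-C9 and C2-C8, double on the left, and through C3-C1, C3-C8, C9-C4 and C4-C2, single on the left.

Reaction energies are differences between the separate, relaxed molecules of the two sides; the comparison is of electronic energies in the gas phase; one set of geometries, optimised at B3LYP-D3(BJ)/def2-SVP, serves both levels. From B3LYP-D3(BJ)/def2-SVP to ωB97M-V/def2-TZVP this step's reaction energy goes from 5.0 kcal/mol to 7.6 kcal/mol; the shift is +2.6 kcal/mol. Among the 149 steps counted for this class, the shift has a median of +3.6 kcal/mol, eight of ten from +2.4 kcal/mol to +5.3 kcal/mol; this step is among those counted and lies inside that span. For a further step of this class, the estimate of the reaction energy at ωB97M-V/def2-TZVP is the value at B3LYP-D3(BJ)/def2-SVP plus 3.6 kcal/mol, with a margin of 1.7 kcal/mol (how far the span above reaches from its median); what the margin covers is the shift's spread among the counted steps, not the error of either level. This step by the rule: 5.0 kcal/mol plus 3.6 kcal/mol comes to 8.6 kcal/mol, against 7.6 kcal/mol at ωB97M-V/def2-TZVP, a gap of 1.0 kcal/mol, inside the margin.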